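Let us put the step on the board: `CCO[C:6](/[CH:3]=[N:7]/C)=[N+:1]=[N-:5]>>CCO[c:6]1[cH:3][n:7](C)[n:5][n:1]1`. One bond forms here, N7-N5, and no bond breaks outright. C3-C6 gains double-bond character, C6-N1 goes from double to aromatic as drawn, and N7-C3 and N1-N5, drawn double on the left, give up bond order in the ring.

Look at the left side. C6 carries the ethoxy group and the diazo unit, N1 and then N5 at its end, and C3 joins C6 to N7, which bears a methyl group. On the right, N5 and N7 are bonded, and C6, C3, N7, N5 and N1 make up the ring. As drawn, from left to right, this step is a ring closure of an alpha-diazoimine to a 1,2,3-triazole.

We have one saddle point to talk about, and several numbers can belong to it. How high is it? From which starting point do we count? What happens to the number when we change the level or the medium?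

What follows is electronic energy at ωB97M-V/def2-TZVP on geometries from B3LYP-D3(BJ)/def2-SVP in the gas phase wherever nothing else is named, with each barrier counted from the reactant at its lowest located minimum. The calculation gives the step a barrier of 8.1 kcal/mol in electronic energy above the reactant at its lowest located minimum at ωB97M-V/def2-TZVP//B3LYP-D3(BJ)/def2-SVP in the gas phase.

Now the starting point of the count. The path has a minimum of its own at the reactant end, and the same saddle point also carries a barrier of 7.8 kcal/mol in electronic energy above the minimum at the reactant end of the path at ωB97M-V/def2-TZVP//B3LYP-D3(BJ)/def2-SVP in the gas phase.

Next we keep the geometries and change the level. The barrier in electronic energy above the reactant at its lowest located minimum in the gas phase, always with the saddle point and the minima on both sides as optimised at B3LYP-D3(BJ)/def2-SVP, comes to 6.2 kcal/mol at B3LYP-D3(BJ)/def2-SVP, 9.1 kcal/mol at M06-2X/6-311+G(d,p), 7.1 kcal/mol at ωB97X-D/def2-SVP and 8.1 kcal/mol at ωB97M-V/def2-TZVP. Each of these levels can also be set against the one that built the geometries. Going from B3LYP-D3(BJ)/def2-SVP to M06-2X/6-311+G(d,p)//B3LYP-D3(BJ)/def2-SVP, in electronic energy in the gas phase, raises the barrier, counted from the reactant at its lowest located minimum, by 3.0 kcal/mol. Likewise, going from B3LYP-D3(BJ)/def2-SVP to ωB97X-D/def2-SVP//B3LYP-D3(BJ)/def2-SVP, in electronic energy in the gas phase, moves the barrier, counted from the reactant at its lowest located minimum, by 0.9 kcal/mol, which counts as about the same.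

What about the medium? We have two models of acetonitrile and two of toluene to look at. For acetonitrile, going from the gas phase to a conductor-like polarizable continuum model of acetonitrile at B3LYP-D3(BJ)/def2-SVP, in electronic energy, moves the barrier, counted from the reactant at its lowest located minimum, by 0.2 kcal/mol, which counts as about the same, and going from the gas phase to the SMD (solvation model based on density) continuum model of acetonitrile at B3LYP-D3(BJ)/def2-SVP, in electronic energy, moves the barrier, counted from the reactant at its lowest located minimum, by 0.8 kcal/mol, which counts as about the same. For toluene, going from the gas phase to a conductor-like polarizable continuum model of toluene at B3LYP-D3(BJ)/def2-SVP, in electronic energy, moves the barrier, counted from the reactant at its lowest located minimum, by 0.0 kcal/mol, which counts as about the same, and going from the gas phase to the SMD (solvation model based on density) continuum model of toluene at B3LYP-D3(BJ)/def2-SVP, in electronic energy, moves the barrier, counted from the reactant at its lowest located minimum, by 0.6 kcal/mol, which counts as about the same.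

Where does the step lead? The path shows a reaction energy in electronic energy between the minima at the two ends of the path at B3LYP-D3(BJ)/def2-SVP in the gas phase that comes to -32.4 kcal/mol. The step ends on a reaction energy in electronic energy between the minima at the two ends of the path at ωB97M-V/def2-TZVP//B3LYP-D3(BJ)/def2-SVP in the gas phase that comes to -36.2 kcal/mol.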